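The case under discussion is drawn as `c1cc([CH2:8][C:1][Cl:3])ccn1>>c1cc(/[CH:8]=[CH:1]\[Cl:3])ccn1`. In the reactant, C1 carries only Cl3 and C8. C8 carries H8, a second hydrogen and a six-membered aromatic ring, attached through the ring carbon opposite the ring nitrogen. In the product, C1 bears Cl3 and the former H8, while C8 keeps the ring and its other hydrogen.

As drawn, from left to right, this step is a 1,2-shift of hydrogen in a singlet carbene.

Reading the two structures side by side, H8-C1 forms, H8-C8 breaks, and C8-C1 rises to a double bond. Several questions stay open from the drawing alone. What separates H8 from each carbon at the saddle point? How far has each bond changed there, and where does that point lie between the two ends? How is charge distributed over the two carbons? How high is the barrier, and where does the step end?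

The hydrogen begins with H8-C8 measuring 1.11 Å at the reactant end of the path and finishes with H8-C1 measuring 1.09 Å at the product end of the path. Between these ends, the optimised saddle point has H8-C1 at 1.36 Å and H8-C8 at 1.29 Å at the transition state. To express the extent of change, charges are IAO charges and bond orders are Wiberg bond orders in the IAO basis, at B3LYP-D3(BJ)/def2-SVP. H8-C1 stands at 42% of its change in bond order at the transition state, and H8-C8 stands at 45% of its change in bond order. Where, then, does this structure lie? The transition state is central, and along the path the bonds change in one stage. The two further bonds at C1 appear in the same structure, with C8-C1 with a bond order of 1.43 at the transition state and Cl3-C1 with a bond order of 1.10.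

What of the charges on the two carbons that share H8? For the carbon H8 departs from, the calculation assigns a charge of -0.28 e on C8 at the reactant end of the path and a charge of -0.15 e on C8 at the transition state. For the carbon receiving it, the corresponding values are a charge of -0.15 e on C1 at the reactant end of the path and a charge of -0.26 e on C1 at the transition state.

The energies are the last matter to address. The level is ωB97M-V/def2-TZVP//B3LYP-D3(BJ)/def2-SVP in the gas phase, the energies are given in free energy (low modes after Grimme, 1 atm) and a barrier is counted from the minimum at the reactant end of the path, unless something else is named. The step has a 10.0 kcal/mol barrier above the minimum at the reactant end of the path, in free energy (low modes after Grimme, 1 atm) at ωB97M-V/def2-TZVP//B3LYP-D3(BJ)/def2-SVP in the gas phase. Its end point is given by a -56.6 kcal/mol reaction energy between the minima at the two ends of the path, in free energy (low modes after Grimme, 1 atm) at ωB97M-V/def2-TZVP//B3LYP-D3(BJ)/def2-SVP in the gas phase.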